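Student: Which bonds have to be made and broken in `C=[C:9]=[CH:1][C:7](=[O:6])[OH:8]>>C=[C:9]([OH:8])[CH:1]=[C:7]=[O:6]`, and what should I allow for on the barrier of a next step of this kind?

Tutor: O8-C9 has to be made and C7-O8 has to be broken. What changes in this step is this: a carbon-oxygen bond forms, a carbon-oxygen bond breaks, a carbon-carbon single bond becomes a double bond and a carbon-carbon double bond becomes a single bond; the class of this step holds steps that start from one molecule, taken from two public data sets and computed anew, that share one pattern of such changes with it. For the class it counts which bonds change and which of them share an atom, nothing else in the molecule; no member has more than 10 non-hydrogen atoms. Now take the reactant as drawn. It is an allene that carries a carboxylic acid group. A terminal methylene carbon is doubly bonded to the central allene carbon C9, and C9 is doubly bonded to C1. C1 bears one hydrogen and the carboxyl carbon C7. C7 holds two oxygens, O6 as the carbonyl oxygen and O8 as the hydroxyl oxygen. The hydroxyl group passes from C7 to C9. C1-C9 drops to a single bond, and C7-C1 rises to a double bond. At the saddle point, four of the five labelled atoms form a ring and the fifth lies outside it. What is new in the product is a ketene unit, with C7 doubly bonded to both C1 and O6, and a hydroxyl group on C9, which makes the molecule an enol as well. Gas phase, electronic energies, barriers from the minimum at the reactant end of the path; the geometries come from B3LYP-D3(BJ)/def2-SVP. From M06-2X/def2-TZVP to ωB97M-V/def2-TZVP this step's barrier goes from 52.4 kcal/mol to 49.8 kcal/mol: by -2.6 kcal/mol. The class's own record, 302 steps computed alike: a median move of -3.6 kcal/mol, eight of ten from -4.7 kcal/mol to -2.9 kcal/mol: this step lies over the upper end of that span. For a next step of this class computed alike, add the class's median to its barrier at M06-2X/def2-TZVP and allow 1.1 kcal/mol either way for the barrier at ωB97M-V/def2-TZVP: of the steps counted, eight of ten or more bear that out. Two distances for this step: 2.6 kcal/mol between its barriers at M06-2X/def2-TZVP and at ωB97M-V/def2-TZVP as they stand, 1.0 kcal/mol once the median is added (48.8 kcal/mol): the latter is within the allowance; the allowance is the longer of the span's two sides from the median, so a step beyond the end nearer the median can still lie within the allowance. This step belongs to the 302 steps counted.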